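Look at the reactant with me, `[H]/N=[C:8]1\[N:7]=[CH:4]C[C:6]1=C`, and read it as drawn. You see a five-membered ring. C8 carries an imine group outside the ring and is bonded to N7 on one side and to C6 on the other. C6 bears a methylene group outside the ring. N7 is doubly bonded to C4, which holds one hydrogen, and a ring methylene links C4 back to C6.

Now the product, `C=[C:6]1C[CH:4]1[N:7]=[C:8]=N`. What has happened? C4, C6 and the ring methylene make up a three-membered ring, and N7 hangs on C4 as the start of a chain that runs through C8 to the terminal nitrogen. So C6-C4 forms and C8-C6 breaks. C4-N7 drops to a single bond, and C8-N7 rises to a double bond. At the saddle point the reacting atoms C4, C6, C8 and N7 form a ring of four atoms.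

The saddle point and the minima on both sides of it were optimised at B3LYP-D3(BJ)/def2-SVP; every other level named below is a single point on those structures. Before any energy, you need the convention: barriers are counted from the minimum at the reactant end of the path; unless something else is named they are given in electronic energy, in the gas phase, at B3LYP-D3(BJ)/def2-SVP.

Here are the open questions. How high is the barrier of this step? By how much does the number differ when these structures are given to another level?

Take the shifts one level at a time, starting with the level that keeps the basis set. For it the calculation finds that in electronic energy in the gas phase, the change from B3LYP-D3(BJ)/def2-SVP to B3LYP/def2-SVP//B3LYP-D3(BJ)/def2-SVP moves the barrier, counted from the minimum at the reactant end of the path, by 0.6 kcal/mol, which counts as about the same. What about the next name in the row? There, in electronic energy in the gas phase, the change from B3LYP-D3(BJ)/def2-SVP to M06-2X/def2-TZVP//B3LYP-D3(BJ)/def2-SVP lowers the barrier, counted from the minimum at the reactant end of the path, by 2.7 kcal/mol. And the remaining level? For that one, in electronic energy in the gas phase, the change from B3LYP-D3(BJ)/def2-SVP to ωB97M-V/def2-TZVP//B3LYP-D3(BJ)/def2-SVP moves the barrier, counted from the minimum at the reactant end of the path, by 0.3 kcal/mol, which counts as about the same.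

Now you can see the barriers themselves, in the same order of levels: keeping the structures of the saddle point and of the minima on both sides as B3LYP-D3(BJ)/def2-SVP gave them, the barrier in electronic energy above the minimum at the reactant end of the path in the gas phase is 92.6 kcal/mol at B3LYP-D3(BJ)/def2-SVP, 92.0 kcal/mol at B3LYP/def2-SVP, 89.8 kcal/mol at M06-2X/def2-TZVP and 92.8 kcal/mol at ωB97M-V/def2-TZVP.

That leaves the energy between the two ends of the path. At the geometry's own level the step has a reaction energy of 35.7 kcal/mol in electronic energy between the minima at the two ends of the path at B3LYP-D3(BJ)/def2-SVP in the gas phase. The second level yields a reaction energy of 34.2 kcal/mol in electronic energy between the minima at the two ends of the path at B3LYP/def2-SVP//B3LYP-D3(BJ)/def2-SVP in the gas phase. Next in the row comes a reaction energy of 33.4 kcal/mol in electronic energy between the minima at the two ends of the path at M06-2X/def2-TZVP//B3LYP-D3(BJ)/def2-SVP in the gas phase. The row closes with a reaction energy of 37.9 kcal/mol in electronic energy between the minima at the two ends of the path at ωB97M-V/def2-TZVP//B3LYP-D3(BJ)/def2-SVP in the gas phase.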